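The two starting molecules, `Fc1ccc([C@H]2C=CS2)cc1` and `CC(C)C[C@@H]1C=CS1`, are four-membered rings of three carbons and one sulfur. They differ in one group, on the saturated ring carbon. In the first, a 4-fluorophenyl group is attached there through a carbon of its benzene ring. In the second, an isobutyl group is attached through a methylene carbon.

With labels on the reacting atoms, the two reactions are `Fc1ccc([C@H:2]2[CH:1]=[CH:4][S:8]2)cc1>>Fc1ccc(/[CH:2]=[CH:1]/[CH:4]=[S:8])cc1` and `CC(C)C[C@@H:2]1[CH:1]=[CH:4][S:8]1>>CC(C)C/[CH:2]=[CH:1]/[CH:4]=[S:8]`. The saturated ring carbon is C2, and the group stands directly on it. C2 is also an atom that loses a bond: S8-C2 breaks and the ring opens. In the same step, S8-C4 rises to a double bond, C1-C2 rises to a double bond, and C4-C1 drops to a single bond.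

Two questions are open at this point. How high is the barrier to opening the ring in each member? And what does the group on C2 do to the atoms of the breaking bond at the transition state?

Energies come next: unless something else is named, barriers are counted from the reactant at its lowest located minimum and given in electronic energy, in the gas phase, at ωB97M-V/def2-TZVP//B3LYP-D3(BJ)/def2-SVP. For the ring opening, the calculation finds that from the 4-fluorophenyl member to the isobutyl member the barrier in electronic energy above the reactant at its lowest located minimum at ωB97M-V/def2-TZVP//B3LYP-D3(BJ)/def2-SVP in the gas phase goes up by 4.9 kcal/mol, from 21.6 kcal/mol to 26.5 kcal/mol.

Now for the transition state of each member. The bond orders are of Wiberg's kind, in the IAO basis and the charges are IAO charges, at B3LYP-D3(BJ)/def2-SVP. Where on the path does each one stand? The transition state is central in both members.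

The group stands on C2. The next bond to ask about is S8-C2. What charge sits on its carbon end? In the calculation, the charge on C2 at the transition state of the 4-fluorophenyl member, -0.04 e, is more negative than that at the transition state of the isobutyl member, 0.00 e. And what sits on its sulfur end? Among the computed charges, the charge on S8 at the transition state of the 4-fluorophenyl member, -0.09 e, and that at the transition state of the isobutyl member, -0.10 e, are about the same.

Where does each step end? Both products are open chains with a carbon-sulfur double bond at one end and the group at the other end of the chain. For these two ring openings, the reaction energy in electronic energy between the reactant and the product, each at its lowest located minimum at ωB97M-V/def2-TZVP//B3LYP-D3(BJ)/def2-SVP in the gas phase for the 4-fluorophenyl member, -7.1 kcal/mol, is lower than that for the isobutyl member, -4.8 kcal/mol.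

And what do the two barriers come to with the method used for the geometries? The barrier in electronic energy above the reactant at its lowest located minimum at B3LYP-D3(BJ)/def2-SVP in the gas phase for the 4-fluorophenyl member, 14.0 kcal/mol, is lower than that for the isobutyl member, 20.8 kcal/mol.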